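`[N-:4]=[N+:9]=[O:3].CO[C:5]1=[CH:7]CCCC1`

Notes to self on this one, groups first. On the alkene, C5 carries a methoxy group and a ring methylene and has no hydrogen; C7, its partner in the double bond, carries one hydrogen and a ring methylene. The whole step as drawn: `[N-:4]=[N+:9]=[O:3].CO[C:5]1=[CH:7]CCCC1>>CO[C@:5]12CCCC[C@H:7]1[O:3][N:9]=[N:4]2`. As drawn, from left to right, this step is a 1,3-dipolar cycloaddition of nitrous oxide to an alkene.

The left side has two molecules. One is a chain of three atoms, with N4 at one end, N9 in the middle and O3 at the other end, and it has a formal minus charge on N4 and a formal plus charge on N9. The other is a six-membered carbon ring with one double bond, C5-C7. The right side is one neutral molecule with two fused rings. Two bonds form: O3-C7 forms, and N4-C5 forms. C5-C7 drops to a single bond, and O3-N9 drops to a single bond. The new ring has five atoms, C5, C7, O3, N9 and N4, and it shares C5-C7 with the six-membered carbon ring. The formal charges on N4 and N9 are gone. On the product side C5 bears the methoxy group and N4, while C7 bears its hydrogen and O3. Both carbons are drawn as stereocentres.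

Both levels are run on one set of geometries, from B3LYP-D3(BJ)/def2-SVP; reaction energies are differences between the separate, relaxed molecules of the two sides; electronic energies in the gas phase are used throughout. For this step the calculation gives a reaction energy of -7.6 kcal/mol at M06-2X/def2-TZVP and of -10.4 kcal/mol at ωB97M-V/def2-TZVP: a shift of -2.8 kcal/mol. For this class (152 counted steps), the median shift is -2.5 kcal/mol, with eight of ten between -3.0 kcal/mol and -1.8 kcal/mol; this step, one of those counted, lies inside that span. For a further step in this class, the estimate of the reaction energy at ωB97M-V/def2-TZVP is the value at M06-2X/def2-TZVP less 2.5 kcal/mol, give or take 0.7 kcal/mol, that span's farthest reach from its median; such a margin covers the move from one level to the other and says nothing of the error left at the second. For this step the rule yields -7.6 kcal/mol less 2.5 kcal/mol, that is -10.1 kcal/mol, against -10.4 kcal/mol at ωB97M-V/def2-TZVP; the difference, 0.3 kcal/mol, is inside the margin.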